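`CO[C:4]1=[CH:5][CH:3]=[CH:2][C@@H:9]1[SiH3:7]`

How does the silyl group get from one ring carbon to the next, and how high is the climb on the way?

Take it slowly, and start with the groups on the ring. The ring has five carbon atoms. C9 carries the silyl group and one hydrogen. Its neighbour C4 carries the methoxy group and no hydrogen. The other three ring carbons, C5, C3 and C2, carry one hydrogen each. C9 is joined in the ring to C4 and C2, so the silicon atom ends up on a direct neighbour of the carbon it started from.

The step as drawn is `CO[C:4]1=[CH:5][CH:3]=[CH:2][C@@H:9]1[SiH3:7]>>CO[C@@:4]1([SiH3:7])[CH:5]=[CH:3][CH:2]=[CH:9]1`.

The step drawn here, read from left to right, is a [1,5]-sigmatropic shift of a silyl group around a cyclopentadiene ring.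

Now read the changes off the two sides. Si7-C4 forms and Si7-C9 breaks, and the silicon atom has a new carbon partner. The double bonds of the ring move as well. On the left they stand at C4-C5 and C3-C2, and on the right at C5-C3 and C9-C2. So C5-C3 and C9-C2 each rise to a double bond, and C4-C5 and C3-C2 each drop to a single bond. The methoxy group stays on C4 and the hydrogen stays on C9. On the left, C9 is the one ring carbon outside the double bonds; on the right, C4 has taken that place, now holding both the methoxy group and the silyl group.

That leaves three things for the calculation. How high is the climb? Where along the path does the transition state lie? And do Si7-C4 and Si7-C9 change together or one after the other?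

Two conventions come next. For the energies, barriers are counted from the minimum at the reactant end of the path; unless something else is named they are given in electronic energy, in the gas phase, at B3LYP-D3(BJ)/def2-SVP. For the bonds, bond orders are Wiberg bond orders in the IAO basis.

Keep your eye on the silicon atom and its two ring carbons, C4 and C9. 2% into the stretch of the path in which the bonds change, the electronic energy at B3LYP-D3(BJ)/def2-SVP in the gas phase stands at 4.2 kcal/mol above the minimum at the reactant end of the path; Si7-C4 is 2.59 Å long (bond order 0.06), Si7-C9 is 1.94 Å long (0.79).

Next, look at the top of the climb. The transition state comes at 65% of the stretch of the path in which the bonds change. Judged by how far the bond changes have come, the transition state is late. The calculation finds a barrier in electronic energy above the minimum at the reactant end of the path at B3LYP-D3(BJ)/def2-SVP in the gas phase that comes to 20.9 kcal/mol. Beside it stands a barrier in electronic energy above the minimum at the reactant end of the path at ωB97M-V/def2-TZVP//B3LYP-D3(BJ)/def2-SVP in the gas phase that comes to 19.3 kcal/mol.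

Now take up the two bonds to silicon. Along the path the bonds change in one stage. Si7-C4 is half changed at 61% of the stretch of the path in which the bonds change, and Si7-C9 is half changed at 60% of that stretch.

Return to the silicon atom and the same two distances. 98% into the stretch of the path in which the bonds change, the electronic energy at B3LYP-D3(BJ)/def2-SVP in the gas phase stands at 15.9 kcal/mol above the minimum at the reactant end of the path; Si7-C4 is 1.99 Å long (bond order 0.71), Si7-C9 is 2.55 Å long (0.10). The step as a whole comes with a reaction energy in electronic energy between the minima at the two ends of the path at B3LYP-D3(BJ)/def2-SVP in the gas phase that comes to 14.8 kcal/mol.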